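`[H]/N=[C:2](/O)[C:7]([OH:5])=[C:8](C)C`

C2-C8 has to be made and C7-C2 has to be broken in `[H]/N=[C:2](/O)[C:7]([OH:5])=[C:8](C)C>>[H]/N=[C:2](/O)[C:8](C)(C)/[C-:7]=[O+:5]/[H]`. The class of this step gathers steps that start from one molecule, drawn from a public data set and recomputed at one level, in each of which, as here, a carbon-carbon bond forms, a carbon-carbon bond breaks, a carbon-oxygen single bond becomes a double bond and a carbon-carbon double bond becomes a single bond. Membership goes by the changing bonds and by which of them share an atom, not by what else the molecule bears; the largest member has 10 non-hydrogen atoms.

What is the starting molecule? It is a single acyclic molecule of eight non-hydrogen atoms, drawn without formal charges. C2 carries a hydroxyl group and a double bond to a nitrogen that bears one hydrogen, and its third bond goes to C7. C7 carries the hydroxyl oxygen O5 and a double bond to C8. C8 carries two methyl groups.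

What is new in the product? C2-C8 is the new bond, and C8 now has four carbon neighbours: C2, C7 and the two methyl carbons. C7 has lost C2 and now has two neighbours, C8 and O5, with a formal negative charge on it. C7-C8 drops to a single bond. C7-O5 rises to a double bond, and O5, still bearing its hydrogen, has a formal positive charge. The two formal charges cancel, and the product is neutral overall.

What do the reacting atoms form at the saddle point? Three of the four labelled atoms, C2, C7 and C8, form a ring there, and O5 lies outside it.

Measured from the minimum at the reactant end of the path, the two barriers share one level, B3LYP-D3(BJ)/def2-SVP, which also gave geometries and harmonic frequencies; the gas counts as ideal, 1 atm, 298.15 K; in this class one molecule passes through the saddle point. The Gibbs free energy of activation is the electronic barrier plus the changes in zero-point energy and thermal enthalpy, plus the entropy term, which is minus the temperature times the change in entropy. This step's barrier: 65.8 kcal/mol in electronic energy, 65.3 kcal/mol in free energy; the correction is -0.5 kcal/mol. Over 65 counted steps of the class: a median correction of -1.3 kcal/mol, -2.2 kcal/mol to -0.6 kcal/mol for four in five; this step's correction lies over that range. To estimate a further step of this class, take 1.3 kcal/mol off its electronic barrier and expect to be within 0.9 kcal/mol, as for at least four in five counted steps. Tried on this step: 65.8 kcal/mol with 1.3 kcal/mol taken off comes to 64.5 kcal/mol; the calculation gives 65.3 kcal/mol: 0.8 kcal/mol off, inside the margin; the margin is the greater distance from the median to an end of the range, so a step past the end nearer the median may still fall inside it.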